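Student: What do the two sides of this step look like, and which bonds differ between them?

Tutor: Start with the groups around the reacting atoms, as drawn: `CCO[C:9]1=[C:2](C)[C@H:1]2CC[C@@H:6]1[C:7]2=[O:3]>>CCO[C:9]1=[CH:6]CC[CH:1]=[C:2]1C.[C-:7]#[O+:3]`.

The step drawn here, read from left to right, is a cheletropic loss of carbon monoxide from a cyclic ketone to a diene.

On the left stands one molecule, a bridged bicyclic ketone. Its six-membered ring runs through C9, C2, C1, two methylene carbons and C6, with a double bond between C9 and C2. The carbonyl carbon C7, double-bonded to O3, bridges C1 and C6. C1 and C6 each carry one hydrogen. C2, next to C1, bears a methyl group, and C9, next to C6, bears an ethoxy group. On the right stand two molecules, the ring diene and carbon monoxide. C1-C7 breaks and C6-C7 breaks, and no bond joins two atoms that were apart on the left. C7 and O3 make up the carbon monoxide, drawn with a triple bond, a formal negative charge on C7 and a formal positive charge on O3. In the six-membered ring of the diene, C1-C2 rises to a double bond, C9-C6 rises to a double bond, and C2-C9 drops to a single bond.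

The two levels differ in how the energy is computed, not in the structures: the geometries are those of B3LYP-D3(BJ)/def2-SVP; reaction energies are differences between the separate, relaxed molecules of the two sides; the comparison is of electronic energies in the gas phase.

From M06-2X/def2-TZVP to ωB97M-V/def2-TZVP this step's reaction energy goes from 2.6 kcal/mol to 5.2 kcal/mol; that is a shift of +2.6 kcal/mol.

For this class (454 counted steps), the median shift is +1.8 kcal/mol, with eight of ten between +1.0 kcal/mol and +2.6 kcal/mol; among those counted, this step lies at the upper end of that span.

Given a further step of the class, add 1.8 kcal/mol to the value at M06-2X/def2-TZVP, and the result estimates that step's reaction energy at ωB97M-V/def2-TZVP, give or take 0.8 kcal/mol, that span's farthest reach from its median; it is the shift's spread that the margin measures: how near either level comes to the true value is another matter.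

On this step: 2.6 kcal/mol plus 1.8 kcal/mol gives 4.4 kcal/mol; the calculation at ωB97M-V/def2-TZVP has 5.2 kcal/mol, a gap of 0.8 kcal/mol, inside the margin.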